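`CC[O:7][C@:1]1(CC(C)(C)C)[N:4]=[N:8]1`

Right, I start at C1 and look at what hangs on it. C1 carries an ethoxy group through O7. It also carries a methylene group, and that methylene ends in a tert-butyl group. The remaining two bonds of C1 go to N4 and N8, and those two nitrogens are joined by a double bond. The ring has three atoms: C1, N4 and N8. The reaction as drawn is `CC[O:7][C@:1]1(CC(C)(C)C)[N:4]=[N:8]1>>CC[O:7][C:1]CC(C)(C)C.[N:4]#[N:8]`.

The step drawn here, read from left to right, is a loss of dinitrogen from a diazirine to a carbene.

I list the changes in the drawing. Two bonds break: C1-N4 and C1-N8. As drawn, no new bond forms. N4-N8 is drawn double on the left and triple on the right. On the right, C1 has two neighbours, O7 and the methylene carbon.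

Now my questions. How high is the saddle point on the way there? How do the two end points stand against each other? How far does each number differ from one level to the next?

I fix the structures before any energy. The saddle point and the minima on both sides were optimised at B3LYP-D3(BJ)/def2-SVP. Every other level is a single point on those geometries. The setting, unless another is named: electronic energy, B3LYP-D3(BJ)/def2-SVP, the gas phase, with a barrier measured from the reactant at its lowest located minimum.

I begin with the geometry's own level, where I get a barrier of 27.5 kcal/mol at B3LYP-D3(BJ)/def2-SVP in the gas phase, in electronic energy, above the reactant at its lowest located minimum. For the end points I write down a 3.9 kcal/mol reaction energy at B3LYP-D3(BJ)/def2-SVP in the gas phase, in electronic energy, between the separate, relaxed molecules of the two sides. That pair is my reference, and I count each shift against it.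

I take the level with the same basis set next. What does PBE0-D3(BJ)/def2-SVP make of the saddle point? I get a barrier of 33.5 kcal/mol at PBE0-D3(BJ)/def2-SVP//B3LYP-D3(BJ)/def2-SVP in the gas phase, in electronic energy, above the reactant at its lowest located minimum. The end points come to a 12.4 kcal/mol reaction energy at PBE0-D3(BJ)/def2-SVP//B3LYP-D3(BJ)/def2-SVP in the gas phase, in electronic energy, between the separate, relaxed molecules of the two sides. Set against B3LYP-D3(BJ)/def2-SVP, PBE0-D3(BJ)/def2-SVP//B3LYP-D3(BJ)/def2-SVP raises the barrier, counted from the reactant at its lowest located minimum, by 6.0 kcal/mol; both barriers are in electronic energy in the gas phase.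

Now I move to the two levels that share a different basis set. I start with ωB97X-D/def2-TZVP. Its saddle point stands at a barrier of 30.1 kcal/mol at ωB97X-D/def2-TZVP//B3LYP-D3(BJ)/def2-SVP in the gas phase, in electronic energy, above the reactant at its lowest located minimum. For the end points I note a -0.4 kcal/mol reaction energy at ωB97X-D/def2-TZVP//B3LYP-D3(BJ)/def2-SVP in the gas phase, in electronic energy, between the separate, relaxed molecules of the two sides. Set against B3LYP-D3(BJ)/def2-SVP, ωB97X-D/def2-TZVP//B3LYP-D3(BJ)/def2-SVP raises the barrier, counted from the reactant at its lowest located minimum, by 2.6 kcal/mol; both barriers are in electronic energy in the gas phase.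

Its neighbour by name is ωB97M-V/def2-TZVP. Here I read a barrier of 29.2 kcal/mol at ωB97M-V/def2-TZVP//B3LYP-D3(BJ)/def2-SVP in the gas phase, in electronic energy, above the reactant at its lowest located minimum. The end points stand at a -2.6 kcal/mol reaction energy at ωB97M-V/def2-TZVP//B3LYP-D3(BJ)/def2-SVP in the gas phase, in electronic energy, between the separate, relaxed molecules of the two sides. Set against B3LYP-D3(BJ)/def2-SVP, ωB97M-V/def2-TZVP//B3LYP-D3(BJ)/def2-SVP raises the barrier, counted from the reactant at its lowest located minimum, by 1.7 kcal/mol; both barriers are in electronic energy in the gas phase.

One level remains, M06-2X/6-311+G(d,p), with a basis set of its own. The saddle point comes out with a barrier of 32.2 kcal/mol at M06-2X/6-311+G(d,p)//B3LYP-D3(BJ)/def2-SVP in the gas phase, in electronic energy, above the reactant at its lowest located minimum. I close the end points with a 1.1 kcal/mol reaction energy at M06-2X/6-311+G(d,p)//B3LYP-D3(BJ)/def2-SVP in the gas phase, in electronic energy, between the separate, relaxed molecules of the two sides. Set against B3LYP-D3(BJ)/def2-SVP, M06-2X/6-311+G(d,p)//B3LYP-D3(BJ)/def2-SVP raises the barrier, counted from the reactant at its lowest located minimum, by 4.7 kcal/mol; both barriers are in electronic energy in the gas phase.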